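Read the drawing first. `[CH:1]#[N+:2][NH-:4].Fc1c(F)c(F)c([C:5]#[CH:8])c(F)c1F>>Fc1c(F)c(F)c(-[c:5]2[cH:1][n:2][nH:4][cH:8]2)c(F)c1F` pairs the three-atom partner `[CH:1]#[N+:2][NH-:4]` with the alkyne `Fc1c(F)c(F)c([C:5]#[CH:8])c(F)c1F`, and the second member swaps that alkyne for `COC(=O)c1ccc([C:5]#[CH:8])cc1`. Two bonds form, C1-C5 and N4-C8. The product has a five-membered ring built from C1, N2, N4, C8 and C5. The one change is the group on C5, an atom that gains a bond, and C8 keeps its hydrogen in both members. Both groups are aryl rings joined straight to C5. In the pentafluorophenyl member all five free ring positions carry fluorine, with two of those fluorines on the ring carbons next to the one bonded to C5. In the 4-(methoxycarbonyl)phenyl member the ester group stands on the ring carbon opposite that one, and the four carbons between carry hydrogen.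

From these structures the forecaster reasoned that the three-atom partner would attack as an electron-rich species. It reasoned that the barrier would depend on how low the empty orbital of the alkyne sat. The forecaster expected the ester to pull on the alkyne across several bonds of the ring. It expected the five fluorines to pull harder on the alkyne. It reasoned that the fluorines beside C5 and the poor conjugation of that ring should give back part of this advantage. The forecaster concluded that the pentafluorophenyl alkyne should have the lower barrier and named a figure for the gap.

Unless something else is named, an energy here is an electronic energy at ωB97M-V/def2-TZVP on geometries from B3LYP-D3(BJ)/def2-SVP in the gas phase and a barrier is counted from the separated molecules. On the ranking of the two barriers, the blind forecast that the pentafluorophenyl member would have the lower barrier holds: the barrier in electronic energy above the separated molecules at ωB97M-V/def2-TZVP//B3LYP-D3(BJ)/def2-SVP in the gas phase for the 4-(methoxycarbonyl)phenyl member, 9.3 kcal/mol, is higher than that for the pentafluorophenyl member, 8.0 kcal/mol. The blind forecast of 1.5 kcal/mol for the gap by which the pentafluorophenyl member would lie below the other, both barriers taken in electronic energy above the separated molecules at ωB97M-V/def2-TZVP//B3LYP-D3(BJ)/def2-SVP in the gas phase, came out 0.2 kcal/mol too large, which counts as a hit. Member against member, the barrier in electronic energy above the separated molecules at ωB97M-V/def2-TZVP//B3LYP-D3(BJ)/def2-SVP in the gas phase of the 4-(methoxycarbonyl)phenyl member lies 1.3 kcal/mol above that of the pentafluorophenyl member.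

By bond order is meant the Wiberg bond order in the IAO basis, at B3LYP-D3(BJ)/def2-SVP. Now the transition states, starting at the atom that carries the group. The group stands on C5. The bond to ask about next is C1-C5. The calculation finds that C1-C5 at the transition state of the 4-(methoxycarbonyl)phenyl member, 2.36 Å, is shorter than that bond at the transition state of the pentafluorophenyl member, 2.41 Å. At the other new bond, N4-C8 at the transition state of the pentafluorophenyl member, 2.30 Å, is shorter than that bond at the transition state of the 4-(methoxycarbonyl)phenyl member, 2.34 Å. How evenly do the two bonds change inside each member? N4-C8 and C1-C5 are about equally far along at the transition state of the pentafluorophenyl member, and at the transition state of the 4-(methoxycarbonyl)phenyl member, C1-C5 and N4-C8 are about equally far along. Across the pair, the two members are about the same in the share of its change in bond order that C1-C5 has made and the share of its change in bond order that N4-C8 has made, all at the transition state. The transition state is early in both members.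

Where does the step end? With the ring closed, the reaction energy in electronic energy between the separate, relaxed molecules of the two sides at ωB97M-V/def2-TZVP//B3LYP-D3(BJ)/def2-SVP in the gas phase for the 4-(methoxycarbonyl)phenyl member, -111.0 kcal/mol, is higher than that for the pentafluorophenyl member, -113.3 kcal/mol. Finally, the barrier in electronic energy above the separated molecules at B3LYP-D3(BJ)/def2-SVP in the gas phase for the 4-(methoxycarbonyl)phenyl member, 6.7 kcal/mol, is higher than that for the pentafluorophenyl member, 5.2 kcal/mol.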